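The question is how high the barrier of the step `CC[C:8]#[C:9][CH2:4][O:3][S:1]CC>>CC[C:8](=[C:9]=[CH2:4])[S@@:1](CC)=[O:3]` lies, how long its two changing bonds are at the transition state, and where that transition state sits on the path. The forecaster could see the structures, the bonds that change, the level and the medium, but it could see no number of the calculation.

The step drawn here, read from left to right, is a [2,3]-sigmatropic rearrangement of a propargylic sulfenate to an allenyl sulfoxide.

The structures can be read from left to right. S1 carries an ethyl group and is bonded to O3. O3 is bonded to the methylene carbon C4, C4 is bonded to C9, and C9 is triple-bonded to C8, which carries the second ethyl group. In the product S1 is bonded to C8, to O3 and to its ethyl group, while C8, C9 and C4 form a chain joined by two double bonds, with C4 as the terminal methylene. C8-S1 forms and C4-O3 breaks. C9-C4 rises to a double bond, O3-S1 rises to a double bond, and the bond between C8 and C9 goes from triple to double as drawn. The atoms S1, O3, C4, C9 and C8 make up the five-membered ring of the transition state.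

The forecaster pictured one shift in which a lone pair on S1 attacks C8 as the bond at C4 lets go. The forecaster reasoned that the sulfoxide should lie far below the sulfenate ester, so the step should be strongly exothermic and the transition state should come early. At that point the carbon-oxygen bond at C4 should be moderately stretched, and the new carbon-sulfur bond should still be long. A low barrier for a pericyclic step should follow from the weak sulfenate and from a linear alkyne geometry that the forecaster mistakenly thought would already place C8 near sulfur, when in fact the linear unit must bend for C8 to reach sulfur.

Now the calculation. The path has a single stage, and its saddle point has a single imaginary frequency of 289i cm-1. Barriers are counted from the minimum at the reactant end of the path; unless something else is named they are given in electronic energy, in the gas phase, at ωB97M-V/def2-TZVP//B3LYP-D3(BJ)/def2-SVP.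

For the height of the step, the calculation gives a 23.9 kcal/mol barrier in electronic energy above the minimum at the reactant end of the path at ωB97M-V/def2-TZVP//B3LYP-D3(BJ)/def2-SVP in the gas phase. The blind forecast of 17.0 kcal/mol for the barrier in electronic energy above the minimum at the reactant end of the path at ωB97M-V/def2-TZVP//B3LYP-D3(BJ)/def2-SVP in the gas phase lies 6.9 kcal/mol under the calculated value. The two ends of the path are related by a reaction energy in electronic energy between the minima at the two ends of the path at ωB97M-V/def2-TZVP//B3LYP-D3(BJ)/def2-SVP in the gas phase that comes to -0.5 kcal/mol. At this level and between these minima, the step is less exothermic than the forecaster expected.

The distances come next, beginning with the new bond to sulfur. The optimised structures give C8-S1 at 1.85 Å at the product end of the path and C8-S1 at 2.31 Å at the transition state. The forecast of 2.50 Å for C8-S1 is 0.19 Å longer than the calculated value.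

The carbon-oxygen bond has its own pair of values, C4-O3 at 1.43 Å at the reactant end of the path and C4-O3 at 1.97 Å at the transition state. The forecast of 2.02 Å for C4-O3 is 0.05 Å longer than the calculated value and counts as a hit.

The electronic structure of the ring is the remaining part of the answer. The charges are IAO charges and the bond orders are of Wiberg's kind, in the IAO basis, at B3LYP-D3(BJ)/def2-SVP. The two bonds that form and break carry a C8-S1 bond order of 0.39 at the transition state and a C4-O3 bond order of 0.42. The other three ring bonds carry a C9-C4 bond order of 1.47, an O3-S1 bond order of 1.14 and a C8-C9 bond order of 2.29. On sulfur the path runs from S1 with a charge of 0.31 e at the reactant end of the path to S1 with a charge of 0.68 e at the transition state. On oxygen it runs from O3 with a charge of -0.50 e at the reactant end of the path to O3 with a charge of -0.68 e at the transition state.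

The motion across the barrier is described by the imaginary mode: C8-S1 makes up 35% of the stretching of the two forming and breaking bonds in the imaginary mode, and C4-O3 makes up 65% of the stretching of the two forming and breaking bonds in the imaginary mode. In terms of bond order, C8-S1 has made 49% of its change in bond order at the transition state, and C4-O3 has made 57% of its change in bond order. The two forming and breaking bonds have made 53% of their change in bond order on average, with a synchronicity of 0.93 at the transition state.

As for the position of the transition state on the path, the blind forecast that the transition state would be early does not hold: the transition state is central.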